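Read from the structures as drawn, the reaction is `O=[C:8]=[CH:9]Cl.CO[C:3](C)=[C:4]=O>>CO[C@@:3]1(C)[C:8](=O)[C@H:9](Cl)[C:4]1=O`. As drawn, from left to right, this step is a [2+2] cycloaddition of two ketenes to a cyclobutane-1,3-dione. The chlorine-bearing ketene, `O=[C:8]=[CH:9]Cl`, carries a chlorine atom and a hydrogen atom on its terminal carbon C9, and C9 is double-bonded to C8, the central carbon of the ketene unit, which also holds a double bond to oxygen. The methoxy-bearing ketene, `CO[C:3](C)=[C:4]=O`, has no hydrogen on its terminal carbon: C3 bears a methoxy group, attached through its oxygen, and a methyl group, and C3 is double-bonded to the central carbon C4, which also holds a double bond to oxygen. The reacting atoms are thus four carbons, the terminal pair C9 and C3 and the central pair C8 and C4. The chlorine, the hydrogen on C9, the methoxy group and the methyl group stay on the carbons that carry them in the drawing. Two bonds form, and each joins the central carbon of one ketene to the terminal carbon of the other: C9-C4 forms between the chlorine-bearing carbon and the central carbon of the methoxy-bearing ketene, and C8-C3 forms between the central carbon of the chlorine-bearing ketene and the carbon with the methoxy and methyl groups. In the same step, C9-C8 drops to a single bond and C3-C4 drops to a single bond. The drawing shows no bond breaking, and the double bonds to oxygen at C8 and C4 remain. New in the product, `CO[C@@:3]1(C)[C:8](=O)[C@H:9](Cl)[C:4]1=O`, is a four-membered ring of C3, C8, C9 and C4, with the ketone carbons C8 and C4 opposite each other, and with C3 and C9 as stereocentres in the configuration drawn. Counted from the separated molecules; in this class two molecules meet at the saddle point; all at B3LYP-D3(BJ)/def2-SVP in the gas phase, the geometries and harmonic frequencies too. Added here is the change in zero-point energy, the energy that a molecule's vibrations keep even at absolute zero. In electronic energy 4.4 kcal/mol, with zero-point energy 5.5 kcal/mol: this reaction's correction comes to +1.1 kcal/mol. 99 reactions counted for the class: a median correction of +1.2 kcal/mol, four in five between +0.7 kcal/mol and +1.7 kcal/mol. What to try on a further reaction of the class: add 1.2 kcal/mol, allow a margin of 0.5 kcal/mol; at least four cases in five stayed inside that. Here: 4.4 kcal/mol plus 1.2 kcal/mol makes 5.6 kcal/mol, against 5.5 kcal/mol computed: 0.1 kcal/mol apart, inside the margin.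

How often such an estimate holds was counted on some computed cases of the class; for further cases it may hold less often.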